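Take the drawn structure `O=C(NC[CH2:2][C@@H:1]1[O:5][CH2:8][CH2:4][N:9]([C:3](OCc2cc(Cl)cc(Cl)c2)=[O:7])[CH2:6]1)c1ccc2[nH]c(=O)oc2c1` from its fused end. A five-membered ring holding a ring nitrogen with its hydrogen, a ring carbonyl and a ring oxygen shares an edge with a benzene ring, and that benzene ring carries an amide. The amide nitrogen leads through a methylene to C2, and C2 is bonded to C1, which lies in a six-membered ring. No bond forms or breaks: this is a morpholine ring leaving its chair. The ring runs C1-C6-N9-C4-C8-O5 and closes on C1, with O5 and N9 facing each other across it. C1 is its only stereocentre and holds the chain through C2. N9 carries C3, a carbamate carbon with its carbonyl oxygen O7 and an ester oxygen leading to a benzyl group, whose ring bears chlorine at both meta positions. The source of geometries and energies is the neural network potential OrbMol v2. The drawing leaves several matters open. Which chair does the ring start from, and what form does it reach? How far does the pucker change on the way? Does the carbamate turn about N9-C3 as the ring moves? And what does the step cost? The chair is the one in which C2 on C1 is equatorial. From the chair the ring goes over to a boat-like form. At the transition state the total pucker of the ring comes to 0.59 Å; it is 0.56 Å in the chair and 0.71 Å in the boat-like form. The twist about N9-C3 (zero when flat) measures about 5° at the transition state. The potential was trained to reproduce ωB97M-V/def2-TZVPD results. The energies follow the same path from the chair to the boat-like form. Gas-phase electronic energy is meant, and barriers count from the first minimum. The ring makes a climb of 6.5 kcal/mol to the saddle point. Only one starting conformer was followed. The second minimum sits 4.5 kcal/mol above the first. The ring then meets a return barrier of 2.0 kcal/mol. The opposite chair lies beyond this step and was left out.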